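Which groups sit on the reacting atoms? The reaction is drawn as `COC[C@@H:1]1[CH:7]=[C:2](C)[O:6]1>>COC/[CH:1]=[CH:7]/[C:2](C)=[O:6]`. C1 carries a methoxymethyl group and one hydrogen, C2 carries a methyl group, and C7 carries one hydrogen. O6 has no group of its own, being bonded to the two carbons C1 and C2.

What holds these atoms in place? The reactant contains a four-membered ring of three carbons and one oxygen. Going round it, C1 is singly bonded to C7, C7 is doubly bonded to C2, C2 is singly bonded to O6, and O6 is singly bonded to C1. C1 is a stereocentre as drawn.

Which bonds must change to reach the product? O6-C1 breaks, so the ring opens. O6-C2 rises to a double bond, C7-C1 rises to a double bond, and C2-C7 drops to a single bond. One bond breaks, none forms, and three change their order. As drawn, the four ring bonds hold five electron pairs, and the three bonds of the opened chain hold five as well. No bond inside the methoxymethyl group or the methyl group changes.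

What has been made? The product is an open chain with the same atoms, so this is an isomerisation: one molecule goes in, one comes out. C2 is a ketone carbon bearing the methyl group, with O6 as its carbonyl oxygen. C1 and C7 are the two ends of a carbon-carbon double bond, drawn trans, and C1 still bears the methoxymethyl group. The stereocentre at C1 is gone.

What does it cost to open this ring?

No structure was relaxed in a solvent: each number there rests on single points at the gas-phase geometries and is set against the gas phase; energies are electronic, at B3LYP-D3(BJ)/def2-SVP, the barrier counted from the minimum at the reactant end of the path; 0.5 kcal/mol or less counts as about the same. The calculation gives this ring opening a barrier of 22.3 kcal/mol in the gas phase. In the conductor-like model acetonitrile lowers the barrier by 1.3 kcal/mol and toluene lowers it by 0.7 kcal/mol. In SMD acetonitrile lowers the barrier by 1.1 kcal/mol and toluene lowers it by 0.6 kcal/mol. The conductor-like model and SMD lie within 0.5 kcal/mol of each other in the barrier, for each solvent.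

The charges are IAO charges. The labelled atoms are the four ring atoms of the drawn reactant, C1, C7, C2 and O6, and the bonds that change at them are O6-C1, O6-C2, C7-C1 and C2-C7. At the transition state the labelled atoms bear 0.15 e more charge, signs aside, than at the reactant end of the path. In every 100 steps computed alike whose labelled atoms bear over 0.10 e more charge, signs aside, at the transition state, acetonitrile in the conductor-like model lowers the barrier in 64, raises it in 16 and leaves it about the same in 20: this step belongs to the 64 with the lower barrier; in SMD acetonitrile lowers this step's barrier.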